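`CC[C:6](CC)=[O+:1][O-:9].N#CCC[NH2:4]`

Two ethyl groups sit on C6 in the reaction as drawn, `CC[C:6](CC)=[O+:1][O-:9].N#CCC[NH2:4]>>CC[C:6](CC)([O:1][OH:9])[NH:4]CCC#N`, and the remaining bonds of C6 make up a double bond to O1. O1 bears a formal positive charge and is joined to O9, a terminal oxygen with a formal negative charge. On the other side, N4 carries H4, a second hydrogen and a chain of two methylene groups that ends in the cyano group. No bond to the ethyl groups or within the cyano group changes as drawn. Partner A is `CC[C:6](CC)=[O+:1][O-:9]`, which bears O1, C6 and O9, and partner B is `N#CCC[NH2:4]`, which bears N4 and H4. As drawn, from left to right, this step is an addition of an N-H bond across a carbonyl oxide.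

The drawing fixes the bookkeeping. Two bonds form, C6-N4 and O9-H4, and one breaks, N4-H4, so that H4 passes from nitrogen to the terminal oxygen, while C6-O1 drops to a single bond. In the product, C6 has four single bonds, to the two ethyl groups, N4 and O1, and the formal charges are gone. Three matters stay open. Do the attack of N4 on C6 and the shift of H4 belong to one stage? Which bond moves first? Which partner gives electrons to the other, and what does each pay for bending into shape?

The saddle point comes first. By bond order is meant the Wiberg bond order in the IAO basis, by charge the IAO charge, at B3LYP-D3(BJ)/def2-SVP. The optimised structure has lengths of 2.05 Å for C6-N4 and 1.79 Å for O9-H4 and 1.05 Å for N4-H4 at the transition state. The path starts from N4-H4 at 1.03 Å at the reactant end of the path. It ends with C6-N4 at 1.46 Å at the product end of the path and O9-H4 at 0.98 Å. How far has each bond come at the saddle point? C6-N4 stands at 37% of its change in bond order at the transition state, while O9-H4 stands at 11% of its change in bond order, and N4-H4 stands at 12% of its change in bond order. The three forming and breaking bonds have made 20% of their change in bond order on average, and the saddle point is early. As for the sequence, along the path C6-N4 changes before N4-H4, while along the path O9-H4 and N4-H4 change together. Along the path the bonds change in one stage.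

Energies now enter. The setting, unless another is named: electronic energy, ωB97X-D/def2-SVP//B3LYP-D3(BJ)/def2-SVP, the gas phase, with a barrier measured from the separated molecules. Which partner gives electrons? Partner B has given up 0.20 e of charge at the transition state, and partner A has taken up 0.20 e of charge at the transition state. The frontier orbitals offer a second view of this question. The gap from the HOMO of partner A to the LUMO of partner B at B3LYP-D3(BJ)/def2-SVP, 6.4 eV, is larger than the gap from the HOMO of partner B to the LUMO of partner A at B3LYP-D3(BJ)/def2-SVP, 5.2 eV. What does the bending of each partner cost? The electronic distortion energy of partner B at B3LYP-D3(BJ)/def2-SVP in the gas phase, 4.0 kcal/mol, is smaller than that of partner A, 14.7 kcal/mol. Set against that cost stands an electronic interaction energy of -27.1 kcal/mol between the two distorted partners at the transition state at B3LYP-D3(BJ)/def2-SVP in the gas phase.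

How high is the barrier? The calculation gives a barrier of -7.3 kcal/mol above the separated molecules, in electronic energy at ωB97X-D/def2-SVP//B3LYP-D3(BJ)/def2-SVP in the gas phase. Beside it stands a barrier of 6.1 kcal/mol above the complex of the two partners, in electronic energy at ωB97X-D/def2-SVP//B3LYP-D3(BJ)/def2-SVP in the gas phase. One caution: in a basis of this size each partner borrows the other's basis functions once the two are close, which lowers the complex and the transition state by a few kcal/mol against the separated molecules (basis-set superposition). The minus sign means that the saddle point lies below the separated molecules, which first bind to a complex 13.4 kcal/mol below them. Where does the step end? The calculation places its end at a -47.8 kcal/mol reaction energy between the separate, relaxed molecules of the two sides, in electronic energy at ωB97X-D/def2-SVP//B3LYP-D3(BJ)/def2-SVP in the gas phase.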